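I start with what is drawn. The diene `Cl[C:4]([CH:7]=[CH2:9])=[CH2:1]` has four carbons in a row: C1, C4, C7, C9. The chlorine sits on C4, an inner carbon. C1 and C9 are plain methylene ends. The other partner, `O=C[CH:6]=[CH2:3]`, has an aldehyde group on C6, and C3 is its free methylene end.

Now I join them. C9-C6 forms. C1-C3 forms. C7-C4 rises to a double bond. C9-C7, C4-C1 and C6-C3 each drop to a single bond. The product is `O=C[C@H]1CC=C(Cl)CC1`, a six-membered ring as drawn, with chlorine on the ring alkene.

How high is the climb? The forecaster reasoned that the aldehyde group would make the dienophile a willing acceptor. It thought that the chlorine would change the diene's reactivity only slightly. The forecaster argued that the diene should first pay for reaching its reactive shape, and that this cost would be folded into the barrier. It expected the exo path to lie somewhat above the easiest route. For the reaction energy the forecaster reasoned that trading two pi bonds for two sigma bonds in an unstrained ring should release a lot of energy.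

I need a convention before any energy: barriers are counted from the separated molecules; unless something else is named they are given in electronic energy, in the gas phase, at ωB97M-V/def2-TZVP//B3LYP-D3(BJ)/def2-SVP. For the exo saddle point, a ring of six reacting atoms, I get a barrier of 17.1 kcal/mol in electronic energy above the separated molecules at ωB97M-V/def2-TZVP//B3LYP-D3(BJ)/def2-SVP in the gas phase. The blind forecast of 18.5 kcal/mol for the barrier in electronic energy above the separated molecules at ωB97M-V/def2-TZVP//B3LYP-D3(BJ)/def2-SVP in the gas phase came out 1.4 kcal/mol too high, which counts as a hit. Across the whole step stands a reaction energy of -46.8 kcal/mol in electronic energy between the separate, relaxed molecules of the two sides at ωB97M-V/def2-TZVP//B3LYP-D3(BJ)/def2-SVP in the gas phase. On that quantity, the blind forecast of -40.0 kcal/mol for the reaction energy in electronic energy between the separate, relaxed molecules of the two sides at ωB97M-V/def2-TZVP//B3LYP-D3(BJ)/def2-SVP in the gas phase came out 6.8 kcal/mol too high.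

Next question: where do I count from? With the other zero the same saddle point shows a barrier of 17.1 kcal/mol in electronic energy above the complex of the two partners at ωB97M-V/def2-TZVP//B3LYP-D3(BJ)/def2-SVP in the gas phase. At the geometry's own level, counted from the complex of the two partners the barrier in electronic energy at B3LYP-D3(BJ)/def2-SVP in the gas phase is 1.4 kcal/mol higher than counted from the separated molecules. One caution: in a basis of this size each partner borrows the other's basis functions once the two are close, which lowers the complex and the transition state by a few kcal/mol against the separated molecules (basis-set superposition).

Now I keep the geometries and swap the level. Side by side, the barrier in electronic energy above the separated molecules in the gas phase, always with the saddle point and the minima on both sides as optimised at B3LYP-D3(BJ)/def2-SVP, comes to 9.8 kcal/mol at B3LYP-D3(BJ)/def2-SVP, 16.8 kcal/mol at B3LYP/6-31G(d), 14.3 kcal/mol at M06-2X/6-311+G(d,p), 13.7 kcal/mol at ωB97X-D/def2-SVP and 17.1 kcal/mol at ωB97M-V/def2-TZVP. Against the geometry's own level, going from B3LYP-D3(BJ)/def2-SVP to B3LYP/6-31G(d)//B3LYP-D3(BJ)/def2-SVP, in electronic energy in the gas phase, raises the barrier, counted from the separated molecules, by 7.0 kcal/mol. For the next functional, going from B3LYP-D3(BJ)/def2-SVP to M06-2X/6-311+G(d,p)//B3LYP-D3(BJ)/def2-SVP, in electronic energy in the gas phase, raises the barrier, counted from the separated molecules, by 4.5 kcal/mol. And then, going from B3LYP-D3(BJ)/def2-SVP to ωB97X-D/def2-SVP//B3LYP-D3(BJ)/def2-SVP, in electronic energy in the gas phase, raises the barrier, counted from the separated molecules, by 4.0 kcal/mol.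

The medium comes at the end. For acetonitrile, going from the gas phase to the SMD (solvation model based on density) continuum model of acetonitrile at B3LYP-D3(BJ)/def2-SVP, in electronic energy, moves the barrier, counted from the separated molecules, by 0.2 kcal/mol, which counts as about the same. For toluene, going from the gas phase to the SMD (solvation model based on density) continuum model of toluene at B3LYP-D3(BJ)/def2-SVP, in electronic energy, moves the barrier, counted from the separated molecules, by 0.0 kcal/mol, which counts as about the same.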